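Drawn with labels on the reacting atoms, the step is `CC(=O)[C:4]#[N+:9][O-:6].C[C:2]1=[CH:5]C1>>CC(=O)[C:4]1=[N:9][O:6][C@@H:5]2C[C@:2]12C`. The step drawn here, read from left to right, is a 1,3-dipolar cycloaddition of a nitrile oxide to an alkene.

An acetyl group sits on C4, the carbon end of the nitrile oxide `CC(=O)[C:4]#[N+:9][O-:6]`. C4 is joined by a triple bond to N9, which carries a formal positive charge, and N9 is bonded to O6, which carries a formal negative charge. The alkene partner `C[C:2]1=[CH:5]C1` is a cyclopropene, a three-membered ring of C2, C5 and a methylene carbon, with the double bond between C2 and C5. C2 bears a methyl group and C5 bears a hydrogen. Two bonds form: C4-C2 and O6-C5. C2-C5 drops to a single bond. C4-N9 is drawn as a double bond in the product `CC(=O)[C:4]1=[N:9][O:6][C@@H:5]2C[C@:2]12C`, and N9 and O6 carry no formal charge there. At the saddle point the reacting atoms form a ring of five atoms. In the product, C2 has four carbon neighbours: C4, C5, the methylene carbon and the methyl carbon. C5 has O6, C2, the methylene carbon and its hydrogen.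

All barriers rest on electronic energies from B3LYP-D3(BJ)/def2-SVP; no structure was relaxed in a solvent model: each such model acts on the gas-phase geometries as they are; barriers are heights above the separated molecules. This step has a barrier of 5.4 kcal/mol in the gas phase and one of 6.2 kcal/mol in a conductor-like polarizable continuum model of toluene: the change of medium shifts the barrier by +0.8 kcal/mol. Taking the 1,540 counted steps of the class together, the barrier shifts by a median of +0.9 kcal/mol, in eight of ten steps by +0.5 kcal/mol to +1.5 kcal/mol; this step is one of the counted; it lies within that span. For a further step that belongs to this class, the estimate of the barrier in the conductor-like model of toluene is the value in the gas phase plus 0.9 kcal/mol; that estimate has a margin of 0.6 kcal/mol (so far does the span reach from its median); such a margin leaves the continuum model's own error aside; more than half of the median shift is margin here (0.6 kcal/mol of 0.9 kcal/mol): the direction carries to a further step, the size much less so. On the present step 5.4 kcal/mol plus 0.9 kcal/mol comes out at 6.3 kcal/mol, while the conductor-like model of toluene gives 6.2 kcal/mol; the gap, 0.1 kcal/mol, lies inside the margin; without the 0.9 kcal/mol of the rule the gap is 0.8 kcal/mol.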